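`FC(F)[C:5]#[N+:1][S-:9].COC[CH:7]=[C:3](C)C>>COC[C@H:7]1[S:9][N:1]=[C:5](C(F)F)[C:3]1(C)C`

`FC(F)[C:5]#[N+:1][S-:9].C[C:3](C)=[CH:7]CC#N>>C[C:3]1(C)[C:5](C(F)F)=[N:1][S:9][C@H:7]1CC#N`

The two reactions shown share their class: either one, taken from left to right as drawn, is a 1,3-dipolar cycloaddition of a nitrile sulfide to an alkene.

The methoxymethyl member and the cyanomethyl member share one left-hand partner, a nitrile sulfide whose chain of three atoms runs from C5 through N1 to S9, with a difluoromethyl group on C5, a formal positive charge on N1 and a formal negative charge on S9. Beside it, each member has an alkene with a double bond between C3 and C7; C3 bears two methyl groups, and C7 bears one hydrogen and one further group. The right-hand side of each member is a single molecule with a five-membered ring of one sulfur, one nitrogen and three carbons, and it carries no formal charges. Two bonds form in both members: C5-C3 and S9-C7. As drawn, none breaks. C5-N1, a triple bond on the left-hand side, is a double bond on the right-hand side, and C3-C7 drops to a single bond. The one group that is changed stands on C7: methoxymethyl in the methoxymethyl member, cyanomethyl in the cyanomethyl member. On the left-hand side it sits on an alkene carbon, on the right-hand side on the ring carbon bonded to S9: in both cases directly on an atom whose bonds change, attached through its methylene carbon.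

Reaction energies are ranked with their signs, the more negative being the lower, and not ranked at 1.0 kcal/mol or less apart; the four reaction energies are electronic energies, computed at B3LYP-D3(BJ)/def2-SVP; the same structures, those optimised in the gas phase, are used in both media; a reaction energy is, for both members, the difference between the separate, relaxed molecules of the two sides, left-hand side subtracted from right-hand side.

The reaction energies in the gas phase are -53.8 kcal/mol (the methoxymethyl member) and -51.7 kcal/mol (the cyanomethyl member); the two differ by 2.1 kcal/mol, with the methoxymethyl member the lower.

In a conductor-like polarizable continuum model of acetonitrile the methoxymethyl member shows a reaction energy of -51.7 kcal/mol, the cyanomethyl member one of -49.9 kcal/mol; the two differ by 1.8 kcal/mol, with the methoxymethyl member the lower.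

On paper, the cyanomethyl member's reaction forwards and the methoxymethyl member's backwards add up to an exchange, whose energy is the cyanomethyl member's reaction energy less the methoxymethyl member's.

As the medium changes, the methoxymethyl member's reaction energy shifts by +2.1 kcal/mol, the cyanomethyl member's by +1.8 kcal/mol; the difference reads +2.1 kcal/mol in the gas phase and +1.8 kcal/mol in the conductor-like model of acetonitrile and so changes by 0.3 kcal/mol.

From 621 reactions of this class 1,131 pairs were formed and counted: the median sizes are 2.7 kcal/mol for the shift of a reaction energy and 0.8 kcal/mol for the change of a difference; in eight pairs out of ten the change stays at 1.6 kcal/mol or less; a lower member is named in the gas phase in 879 pairs; in the conductor-like model of acetonitrile that member stays lower in 811, gives way in 2, and the call is too close in 66; this pair is part of that count.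

If a further pair from the class is to be judged, take the difference in the conductor-like model of acetonitrile to be its value in the gas phase: within 1.6 kcal/mol of that value eight times out of ten; of the 879 ranked pairs the ranking survives in 811; the 0.8 kcal/mol of a difference compares with 2.7 kcal/mol for a reaction energy on its own: at least double; the counts compare one setting with the other and give no verdict on the continuum model.

In this pair the difference changes by 0.3 kcal/mol, within the rule's 1.6 kcal/mol; and the methoxymethyl member keeps the lower reaction energy from the gas phase to the conductor-like model of acetonitrile.

How often such an estimate holds was counted on some computed cases of the class; for further cases it may hold less often.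

With the geometries unchanged, a better level, ωB97M-V/def2-TZVP, gives gas-phase reaction energies of -61.5 kcal/mol for the methoxymethyl member and -59.6 kcal/mol for the cyanomethyl member.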